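`Br[C:4]#[N+:5][O-:8].C=CC(=O)[CH:1]=[CH2:9]`

Student: When somebody quotes a barrier for this cycloaddition, how far does the number depend on the level named beside it?

Tutor: Start with the ring of atoms in which the bonds change. At the saddle point the reacting atoms form a ring of five: C4, N5 and O8 come from `Br[C:4]#[N+:5][O-:8]`, while C1 and C9 come from one vinyl group of `C=CC(=O)[CH:1]=[CH2:9]`. Written out whole, the step is `Br[C:4]#[N+:5][O-:8].C=CC(=O)[CH:1]=[CH2:9]>>C=CC(=O)[C@@H:1]1[O:8][N:5]=[C:4](Br)[CH2:9]1`. Two bonds form. C4-C9 forms between the carbon that bears bromine and the methylene end of the alkene. O8-C1 forms between the oxygen and the alkene carbon next to the carbonyl group. In the drawings, C4-N5 drops to a double bond and C9-C1 drops to a single bond. The other vinyl group and the carbonyl group appear unchanged in `C=CC(=O)[C@H]1CC(Br)=NO1`. At the saddle point, the carbonyl group is s-cis to the reacting C9-C1 double bond.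

Now your question needs energies, and with them a convention. Throughout, the level is B3LYP-D3(BJ)/def2-SVP in the gas phase and the energies are given in electronic energy, unless something else is named; a barrier is counted from the separated molecules. The saddle point and the minima on both sides were optimised there; each other level is a single point on those structures.

That leaves things open. What does a change of level do to the height of this saddle point? By how much, and which way?

Take the shifts before the heights. Keeping the basis set of the geometries, going from B3LYP-D3(BJ)/def2-SVP to ωB97X-D/def2-SVP//B3LYP-D3(BJ)/def2-SVP, in electronic energy in the gas phase, raises the barrier, counted from the separated molecules, by 4.7 kcal/mol. For the remaining level, going from B3LYP-D3(BJ)/def2-SVP to ωB97M-V/def2-TZVP//B3LYP-D3(BJ)/def2-SVP, in electronic energy in the gas phase, raises the barrier, counted from the separated molecules, by 4.8 kcal/mol.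

Only then do we look at the heights themselves. Beginning from the geometry's own level, the saddle point has a 1.7 kcal/mol barrier in electronic energy above the separated molecules at B3LYP-D3(BJ)/def2-SVP in the gas phase. Next in the same order stands a 6.3 kcal/mol barrier in electronic energy above the separated molecules at ωB97X-D/def2-SVP//B3LYP-D3(BJ)/def2-SVP in the gas phase. Closing the series is a 6.5 kcal/mol barrier in electronic energy above the separated molecules at ωB97M-V/def2-TZVP//B3LYP-D3(BJ)/def2-SVP in the gas phase.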